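Which bonds have to be made and which must change is read from the labelled atoms of `CC(=O)[N-:6]/[N+:3](C)=[N:9]/C(F)(F)F.FC(F)(F)[C:7]#[CH:2]>>CC(=O)[N:6]1[N:3](C)[N:9](C(F)(F)F)[CH:2]=[C:7]1C(F)(F)F`. As drawn, from left to right, this step is a 1,3-dipolar cycloaddition of an azimine to an alkyne. Two bonds form, N9-C2 and N6-C7, and no bond breaks as drawn. The azimine `CC(=O)[N-:6]/[N+:3](C)=[N:9]/C(F)(F)F` supplies a chain of three nitrogen atoms, N6, N3 and N9, joined in that sequence. The end atom N6 carries the acetyl group and the formal negative charge, and a single bond links it to N3. The central atom N3 carries a methyl group and the formal positive charge, and its double bond runs to N9. The other end atom, N9, carries a trifluoromethyl group. The alkyne `[CH:2]#[C:7]C(F)(F)F` supplies the two carbon atoms of its triple bond: C7 carries another trifluoromethyl group, and C2 carries a hydrogen atom. The labels fix which end of the chain meets which end of the alkyne: the nitrogen with the trifluoromethyl group bonds to the carbon with the hydrogen, and the nitrogen with the acetyl group bonds to the carbon with the trifluoromethyl group. In the same step N9-N3 drops to a single bond, and C2-C7, a triple bond in the alkyne, becomes a double bond. The acetyl, methyl and trifluoromethyl groups stay on their atoms as drawn. The product `CC(=O)N1C(C(F)(F)F)=CN(C(F)(F)F)N1C` is a ring of five atoms, closed by the two new bonds, with three nitrogen atoms in a row and one carbon-carbon double bond, and it carries no formal charge. Geometries from B3LYP-D3(BJ)/def2-SVP; on them electronic energies in the gas phase, barriers from the separated molecules. This step's barrier reads 6.4 kcal/mol at B3LYP-D3(BJ)/def2-SVP and 12.7 kcal/mol at ωB97M-V/def2-TZVP, a move by +6.3 kcal/mol. Its class, 255 steps computed alike, has a median of +6.0 kcal/mol for that change, with eight of ten from +3.8 kcal/mol to +7.3 kcal/mol: this step lies inside that span. The barrier at B3LYP-D3(BJ)/def2-SVP with the class's median added came within 2.2 kcal/mol of the barrier at ωB97M-V/def2-TZVP in eight of ten or more of these steps: allow for as much on a next step of the class. For this step too the sum came within the allowance: 12.4 kcal/mol, 0.3 kcal/mol from its barrier at ωB97M-V/def2-TZVP.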